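Notes for later, starting at the reactant end of the path, with every bond as drawn on the left. The step as drawn: `C[N-:7][N+:8]#[C:9]c1ccc([N+](=O)[O-])cc1.[CH2:6]=[CH2:1]>>C[N:7]1[N:8]=[C:9](c2ccc([N+](=O)[O-])cc2)[CH2:6][CH2:1]1`. As drawn, from left to right, this step is a 1,3-dipolar cycloaddition of a nitrile imine to an alkene.

On the left, one partner, `C[N-:7][N+:8]#[C:9]c1ccc([N+](=O)[O-])cc1`, is a chain of N7, N8 and C9. N7 carries the methyl group and the formal negative charge, N8 carries the formal positive charge and a triple bond to C9, and C9 carries the benzene ring with its nitro group. The other partner, `[CH2:6]=[CH2:1]`, is two carbons, C6 and C1, joined by a double bond. The product `C[N:7]1[CH2:1][CH2:6][C:9](c2ccc([N+](=O)[O-])cc2)=[N:8]1` has a five-membered ring holding both nitrogens. Two bonds form: C9-C6 and N7-C1. C6-C1 drops to a single bond. C9-N8 is drawn triple on the left and double on the right. C9 has two neighbours on the left and three on the right; N7 has two on the left and three on the right as well. C6 ends up a methylene carbon bonded to C9, C1 a methylene carbon bonded to N7. The methyl group, the benzene ring and the nitro group are drawn alike on both sides.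

Conventions for these notes: energies are given in electronic energy at B3LYP-D3(BJ)/def2-SVP in the gas phase and a barrier is counted from the complex of the two partners, unless something else is named, and the bond orders are of Wiberg's kind, in the IAO basis.

To begin, take the distance between C9 and C6 and the one between N7 and C1, the two pairs of atoms that have to bond. 1% of the way along the stretch of the path in which the bonds change, the electronic energy at B3LYP-D3(BJ)/def2-SVP in the gas phase lies 3.8 kcal/mol above the complex of the two partners; C9-C6 measures 2.81 Å (bond order 0.05), N7-C1 measures 2.80 Å (0.05).

Where on the way does the transition state lie? The transition state comes at 35% of the stretch of the path in which the bonds change.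

And how high does it stand? The calculation gives a barrier of 6.6 kcal/mol above the complex of the two partners, in electronic energy at B3LYP-D3(BJ)/def2-SVP in the gas phase. Beside it stands a barrier of 8.0 kcal/mol above the complex of the two partners, in electronic energy at ωB97M-V/def2-TZVP//B3LYP-D3(BJ)/def2-SVP in the gas phase.

How far have the two forming bonds changed at the transition state, in bond order? The two forming bonds have made 21% of their change in bond order at the transition state, on average: by that measure (under 40% early, over 60% late) it is early; where it lies on the way, in per cent of the stretch, is another measure.

Along the path the bonds change in one stage.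

Back to C9-C6 and N7-C1 again, now near the close of the stretch. 97% of the way along the stretch of the path in which the bonds change, the electronic energy at B3LYP-D3(BJ)/def2-SVP in the gas phase lies 47.2 kcal/mol below the complex of the two partners; C9-C6 measures 1.61 Å (bond order 0.96), N7-C1 measures 1.69 Å (0.88).

At 97% of that stretch the path is not yet at its end: the energy there lies 17.8 kcal/mol above the minimum at the product end of the path. For the step as a whole, the calculation finds a -65.0 kcal/mol reaction energy between the minima at the two ends of the path, in electronic energy at B3LYP-D3(BJ)/def2-SVP in the gas phase.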